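What sits on the reacting atoms, as drawn in `O=C[C@]1(c2ccccc2)C[C@H:8]2[CH:4]=[CH:7][C@@H:2]1[C:5](=O)[O:3]2>>O=[C:5]=[O:3].O=C[C@]1(c2ccccc2)C[CH:8]=[CH:4][CH:7]=[CH:2]1`: C2 and C8 are the two bridgeheads of the bicyclic reactant, each with one hydrogen, and three two-atom bridges join them. The step drawn here, read from left to right, is a retro-Diels-Alder loss of carbon dioxide from the bicyclic adduct of a 2-pyrone and an alkene.

Notes on the bridges. One is the alkene unit, with C7 on C2 and C4 on C8. The second is the lactone link: carbonyl carbon C5 sits on C2, ring oxygen O3 sits on C8, and C5 and O3 are bonded to each other. The third starts with a methylene group on C8 and ends at a quaternary carbon on C2, and that carbon carries a formyl group and a phenyl ring. The two all-carbon bridges close a six-membered carbocycle with C2 and C8; each of them also forms a six-membered ring with the lactone link.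

Two bonds break, C2-C5 and C8-O3, and the lactone link leaves as carbon dioxide. O3-C5 rises to a double bond, and C5 now has two double bonds to oxygen. New in the carbocycle: C2-C7 and C4-C8 each rise to a double bond, C7-C4 drops to a single bond, and the ring is a conjugated cyclohexadiene. C2 and C8 are stereocentres in the reactant; neither is one in the product.

Counted from the reactant at its lowest located minimum: electronic energies, gas phase, geometries from B3LYP-D3(BJ)/def2-SVP throughout. +6.7 kcal/mol: by so much this step's barrier moves from B3LYP-D3(BJ)/def2-SVP, 31.4 kcal/mol, to ωB97M-V/def2-TZVP, 38.1 kcal/mol. Over 244 steps of the class, computed alike, that change has a median of +6.9 kcal/mol; its middle eight tenths run from +6.3 kcal/mol to +7.3 kcal/mol: this step lies inside that span. For a next step of this class computed alike, add the class's median to its barrier at B3LYP-D3(BJ)/def2-SVP and allow 0.6 kcal/mol either way for the barrier at ωB97M-V/def2-TZVP: the sum lay that near in eight of ten or more of the steps counted. If nothing is added, this step's barrier at B3LYP-D3(BJ)/def2-SVP is 6.7 kcal/mol off the one at ωB97M-V/def2-TZVP; the sum with the median, 38.3 kcal/mol, is 0.2 kcal/mol off, within the allowance. This step is itself among the 244 steps counted.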